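`[CuH:4]<-1(<-[CH2:5]=[CH:2]1[C@H]1[C@H](SC(C)=O)N=C(O1)c1ccc(cc1)Br)<-[C:1]1N(c2c(cccc2C)C)C=CN1c1c(cccc1C)C`

My organic partner is an alkene, C2-C5, held on copper Cu4 through both of its carbons. C5 is the bare end. C2 carries a five-membered ring with one oxygen and one nitrogen, and I see an acetylthio group and a bromophenyl group on that ring. I write the step out.

`[CuH:4]<-1(<-[CH2:5]=[CH:2]1[C@H]1[C@H](SC(C)=O)N=C(O1)c1ccc(cc1)Br)<-[C:1]1N(c2c(cccc2C)C)C=CN1c1c(cccc1C)C>>[Cu:4]([C@@H:2]([C@H]1[C@@H](N=C(O1)c1ccc(Br)cc1)SC(C)=O)[CH3:5])<-[C:1]1N(C=CN1c1c(C)cccc1C)c1c(cccc1C)C`

I begin with the conventions of the picture. An arrow shows a ligand atom that lends electrons to the metal, and arrows from neighbouring carbons stand for one side-on hold. Now I take stock of the metal. H4 sits on Cu4, beside the alkene. At the start Cu4 bears a dixylyl imidazolylidene carbene. I name the event. What happens here is the shift of a hydride from copper to the end carbon of a bound alkene. As drawn, C5-H4 forms, and Cu4-H4 and Cu4-C5 break. In the end drawing I find C5 as a methyl group, and Cu4 holds C2 and the carbene carbon C1. I note how I got my numbers. The source of the structures and energies is OrbMol v2, which is a neural network potential; OrbMol v2 aims to copy ωB97M-V/def2-TZVPD, and a small network trained at that level on similar steps corrected energies and geometries alike.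

Some matters stay open, and I ask them in turn. Which way does the addition run? The direction of addition was fixed by the drawing and not found by the calculation, and the direction with Cu4 on C5 is not part of this account. Does the hydride have another target? Whether the hydride would take another group of the molecule first was not examined. Which spin state do I use? All three points were calculated as singlets. What about vibrations? The electronic energies contain no zero-point energy, and a hydrogen moves in this step.

I follow H4 on its way. In the starting form Cu4-H4 is 1.57 Å, at the top of the barrier 1.61 Å. At the top of the barrier C5-H4 is 1.58 Å, in the final form 1.09 Å. Then I turn to the metal and the alkene carbons. Cu4-C5 is 2.02 Å in the starting form, 2.02 Å at the top of the barrier and 2.97 Å in the final form. C2-C5 reads 1.45 Å at the top of the barrier, against 1.38 Å in the starting form and 1.53 Å in the final form. I finish the geometry with the metal's last partners. Cu4-C2 is 1.96 Å in the final form. Cu4-C1 is 1.92 Å both at the top of the barrier and in the final form.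

Now I turn to the energies. Energies are gas-phase electronic energy, counted from the starting form. I read off a 12.5 kcal/mol barrier. A single starting conformer lies behind the barrier. The second minimum sits 24.1 kcal/mol below the first. I also write down 36.6 kcal/mol for the reverse step.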